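`c1ccc(-c2cccc[c:3]2[N+:8]#[C-:9])cc1`

Two bonds have to change here, C3-C9 and C3-N8, and the drawing shows both: `c1ccc(-c2cccc[c:3]2[N+:8]#[C-:9])cc1>>c1ccc(-c2cccc[c:3]2[C:9]#[N:8])cc1`. As drawn, from left to right, this step is a rearrangement of an isocyanide to a nitrile. C3-C9 forms and C3-N8 breaks.

On the left sits a biphenyl: two benzene rings of six carbons each, joined by a single bond between one carbon of each ring. One of those rings carries the isocyanide group. Its nitrogen, N8, is the atom bonded to the ring at C3, and its carbon, C9, is the outer end of the group. As drawn, N8 bears a formal plus charge and C9 a formal minus charge, with a triple bond between them. On the right sits the same biphenyl skeleton with a cyano group at the same ring position. Here C9 is the atom on the ring and N8 is the outer end. A triple bond is still drawn between them, and neither atom carries a formal charge. Counting the atoms on each side gives the same tally, so the two molecules are isomers.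

What stands at the reacting atoms? C3 is an aromatic ring carbon with two ring neighbours. One of them bears the second ring, an unsubstituted phenyl group, so that group stands ortho to the reacting position. The other neighbour bears a hydrogen. C3 itself carries no hydrogen on either side of the arrow. N8 and C9 carry no other groups: in the reactant C9 has N8 as its sole neighbour, and in the product N8 has C9 as its sole neighbour.

For a synthetic chemist, the job reads as a swap of partners at one ring carbon. On both sides C3 holds the same two-atom unit, and what differs is which end of that unit is attached to it. The phenyl group and the remaining ring carbons keep all their bonds as drawn.

Counted from the minimum at the reactant end of the path, the energies are electronic, at B3LYP-D3(BJ)/def2-SVP in the gas phase; how far a bond has come is measured by the share made of its change in Wiberg bond order from end to end of the path. The step has a barrier of 42.2 kcal/mol and a reaction energy of -19.4 kcal/mol. The saddle point has C3-C9 at 1.64 Å (bond order 0.69) and C3-N8 at 1.79 Å (bond order 0.45). On the mean the two forming and breaking bonds have come 60% of their way at the saddle point; the 195 steps of its class computed alike show a median of 61%, eight of ten between 53% and 62%: this step lies inside that span. Its class beside two others computed alike, in the order of their median reaction energies; each gives that median and the median of how far the bonds have come at the saddle points: a 1,3-dipolar cycloaddition of a nitrile oxide to an alkene, 1,461 steps: -34.6 kcal/mol, 26%; this step's class, 195 steps: -19.3 kcal/mol, 61%; a [2+2] cycloreversion of a beta-lactone to a ketene and a carbonyl compound, 143 steps: +25.4 kcal/mol, 62%. At the more reliable ωB97M-V/def2-TZVP the median reaction energy for the 1,3-dipolar cycloaddition of a nitrile oxide to an alkene would be about -45 kcal/mol in place of -34.6 kcal/mol.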